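`CN(C)C(=O)[C:2]1=[CH:4][C@H:10]2[CH:6]=[CH:1][C@@H:5]1[CH2:11][CH2:8]2`

C10-C8 and C5-C11 are the two bonds that have to break in `CN(C)C(=O)[C:2]1=[CH:4][C@H:10]2[CH:6]=[CH:1][C@@H:5]1[CH2:11][CH2:8]2>>CN(C)C(=O)[c:2]1[cH:4][cH:10][cH:6][cH:1][cH:5]1.[CH2:11]=[CH2:8]`, and no bond has to be made between atoms that start out unjoined. The step drawn here, read from left to right, is a retro-Diels-Alder loss of an alkene from a bicyclooctadiene to an arene.

The reactant has two bridgehead carbons, C5 and C10, each bearing one hydrogen. Three bridges of two carbons join them. One bridge is C2 and C4, drawn with a double bond between them, with C2 bonded to C5 and C4 bonded to C10. Another is C1 and C6, also drawn with a double bond, with C1 on C5 and C6 on C10. The remaining bridge is C11 and C8, two methylene carbons joined by a single bond, with C11 on C5 and C8 on C10. Any two bridges close a six-membered ring with the bridgeheads. The one substituent on this frame is a dimethylamide group, which stands on C2 through its carbonyl carbon, next to the bridgehead C5. C4, C1 and C6 each bear one hydrogen. None of the bonds inside the amide group changes as drawn.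

Breaking C10-C8 and C5-C11 releases the methylene bridge as a separate molecule: C11-C8 rises to a double bond, and the fragment is ethylene. C10-C4, C10-C6, C2-C5 and C5-C1 gain double-bond character, and C4-C2 and C1-C6, drawn double in the reactant, become bonds of a new benzene ring. That ring keeps the dimethylamide group on C2 and has a hydrogen on each of its other five carbons.

Electronic energies in the gas phase, barriers from the reactant at its lowest located minimum; both levels on geometries from B3LYP-D3(BJ)/def2-SVP. At M06-2X/def2-TZVP this step's barrier is 31.3 kcal/mol, at ωB97M-V/def2-TZVP 34.4 kcal/mol: a move by +3.1 kcal/mol. In its class, 112 steps computed alike, the same change comes to +3.2 kcal/mol in the median and to between +2.9 kcal/mol and +3.5 kcal/mol in eight of ten: this step lies inside that span. In eight of ten or more of these steps the class's median, added to the barrier at M06-2X/def2-TZVP, gave the barrier at ωB97M-V/def2-TZVP to within 0.3 kcal/mol: on a next step of the class computed alike allow for that much. For this step the sum is 34.5 kcal/mol and the barrier at ωB97M-V/def2-TZVP 34.4 kcal/mol: 0.1 kcal/mol apart, within the allowance; taken as it is, the barrier at M06-2X/def2-TZVP misses that at ωB97M-V/def2-TZVP by 3.1 kcal/mol; this step is one of the 112 steps counted.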